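What can be trusted before any number is known? Only the drawing. The first partner is `CN1[N:5]=[CH:6]1`, a ring of three atoms in which N5 and C6 share a double bond and both are tied to a third ring atom, a nitrogen that carries a methyl group. The second partner is `C[CH2:7][OH:9]`. Its carbon C7 bears a methyl group, the hydrogen H7 and the oxygen O9, and O9 in turn bears the hydrogen H9.

The whole change is written as `CN1[N:5]=[CH:6]1.C[CH2:7][OH:9]>>C[CH:7]=[O:9].CN1[NH:5][CH2:6]1`. Two hydrogens leave one molecule and arrive on the other. C7-H7 breaks and O9-H9 breaks. H7-C6 forms and H9-N5 forms. C7-O9 rises to a double bond, and C6-N5 drops to a single bond. The products are `C[CH:7]=[O:9]` and `CN1[CH2:6][NH:5]1`. Counting the reacting atoms round, C7, H7, C6, N5, H9 and O9, gives a ring of six atoms at the transition state.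

The drawing leaves several things open. Do the two hydrogens cross in a single event, or is there a resting place on the way? Where on the path does the transition state lie? How high is it? Each of these asks for a number, and each number asks for a convention.

For the energies, what follows is electronic energy at B3LYP-D3(BJ)/def2-SVP in the gas phase wherever nothing else is named, with each barrier counted from the complex of the two partners. For the bonds, bond orders are Wiberg bond orders in the IAO basis and charges are IAO charges.

Is there a resting place? The calculation finds that the path runs in one stage.

Now to walk along it from the reactant end. The things to watch are the four bonds to hydrogen: the two that the alcohol holds and the two contacts toward the three-membered ring. The calculation finds that at 23% of the stretch of the path in which the bonds change the electronic energy at B3LYP-D3(BJ)/def2-SVP in the gas phase is 13.8 kcal/mol above the complex of the two partners, with H7-C6 at 1.80 Å (bond order 0.08), H9-N5 at 1.63 Å (0.15), C7-H7 at 1.11 Å (0.86), O9-H9 at 0.98 Å (0.73).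

Where is the top? According to the calculation, the transition state lies at 53% of the stretch of the path in which the bonds change. What do the four bonds look like at that place? There at the transition state, H7-C6, H9-N5, C7-H7 and O9-H9 are about equally far along.

How high is the top? The calculation gives a barrier of 25.9 kcal/mol in electronic energy above the complex of the two partners at B3LYP-D3(BJ)/def2-SVP in the gas phase. A sceptic asks whether one method is enough for such a figure; energies on the same geometries give a barrier of 31.8 kcal/mol in electronic energy above the complex of the two partners at ωB97M-V/def2-TZVP//B3LYP-D3(BJ)/def2-SVP in the gas phase.

Does one hydrogen arrive while the other still waits? The calculation finds that along the path H9-N5 and H7-C6 change together.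

What remains is the product end. The same four bonds are the ones to look at, now with the hydrogens on the ring's side, and the energy tells where the pair of products stands against the starting complex: at 100% of the stretch of the path in which the bonds change the electronic energy at B3LYP-D3(BJ)/def2-SVP in the gas phase is -6.7 kcal/mol above the complex of the two partners, with H7-C6 at 1.10 Å (bond order 0.89), H9-N5 at 1.03 Å (0.84), C7-H7 at 1.89 Å (0.05), O9-H9 at 1.69 Å (0.08).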